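We write the step on the board, `CCC/[CH:9]=[N+:7]1\CCC(=O)[N-:6]1.C[CH:8]=[O:1]>>CCC[C@H:9]1[N:7]2CCC(=O)[N:6]2[C@H:8](C)[O:1]1`, and start with what sits on the reacting atoms. C9 carries a propyl chain and one hydrogen, and it is double-bonded to N7. N7 bears the formal positive charge. Its neighbour N6 bears the formal negative charge, and N6 is also joined to a carbonyl carbon. That makes C9, N7 and N6 a chain of three atoms, with N7 as its middle atom and C9 and N6 as its two ends. The azomethine imine has a ring of five atoms, and that ring holds a carbonyl group and two methylene groups. In the other partner, C8 is the carbonyl carbon, it carries a methyl group and one hydrogen, and O1 is its oxygen.

Now the bonds. Two new bonds form, C9-O1 and N6-C8. C9-N7 drops to a single bond, and O1-C8 drops to a single bond. Of the two carbonyl groups on the board, the one in the ring stays as drawn on both sides. The propyl chain stays on C9 and the methyl group stays on C8. The product as drawn has two rings of five atoms, and these share one nitrogen-nitrogen bond. In that drawing the formal charges are gone.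

As drawn, from left to right, this step is a 1,3-dipolar cycloaddition of an azomethine imine to a carbonyl group.

We now walk the path from the reactant end to the product end, and we fix our terms on the board. Unless something else is named, an energy here is an electronic energy at B3LYP-D3(BJ)/def2-SVP in the gas phase and a barrier is counted from the complex of the two partners. Also, by bond order is meant the Wiberg bond order in the IAO basis.

The atoms to look at are C9 and O1, and N6 and C8. 1% of the way along the stretch of the path in which the bonds change, the electronic energy at B3LYP-D3(BJ)/def2-SVP in the gas phase lies 1.7 kcal/mol above the complex of the two partners; C9-O1 measures 2.69 Å (bond order 0.03), N6-C8 measures 2.54 Å (0.08).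

Where does the transition state lie? The transition state is reached at 64% of the stretch of the path in which the bonds change.

How high does it stand? The calculation finds a barrier of 11.1 kcal/mol at B3LYP-D3(BJ)/def2-SVP in the gas phase, in electronic energy, above the complex of the two partners. Right beside that barrier we write a barrier of 10.2 kcal/mol at ωB97M-V/def2-TZVP//B3LYP-D3(BJ)/def2-SVP in the gas phase, in electronic energy, above the complex of the two partners.

How far have the forming bonds come at that saddle point? The two forming bonds have made 44% of their change in bond order at the transition state, on average: by that measure (under 40% early, over 60% late) it is central; where it lies on the way, in per cent of the stretch, is another measure.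

The shape of this transition state is exo. Along the path the bonds change in one stage.

On the other side of the transition state we return to C9-O1 and N6-C8. 75% of the way along the stretch of the path in which the bonds change, the electronic energy at B3LYP-D3(BJ)/def2-SVP in the gas phase lies 8.8 kcal/mol above the complex of the two partners; C9-O1 measures 1.89 Å (bond order 0.49), N6-C8 measures 1.72 Å (0.68). The point at 75% of that stretch is not the path's end: its energy stands 21.4 kcal/mol above the minimum at the product end of the path. For the step as a whole we write a reaction energy of -12.6 kcal/mol at B3LYP-D3(BJ)/def2-SVP in the gas phase, in electronic energy, between the minima at the two ends of the path.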